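Start at the reactant end, with the structures as drawn: `C/[N+:2]([CH2-:4])=[CH:8]/[C:3](C)=[O:10].CC(=O)O[CH:6]=[CH2:1]>>CC(=O)O[C@@H:6]1[CH2:4][N:2](C)[C@H:8]([C:3](C)=[O:10])[CH2:1]1`.

The step drawn here, read from left to right, is a 1,3-dipolar cycloaddition of an azomethine ylide to an alkene.

Read the left-hand side the way you read any drawing. In the azomethine ylide, N2 carries a formal plus charge and a methyl group. It is single-bonded to C4, a methylene end with a formal minus charge, and double-bonded to C8. C8 has one hydrogen and an acetyl group: C3 bears a methyl group and a double bond to O10. The alkene is vinyl acetate: the acetoxy group sits on C6, and C6 is double-bonded to C1, the terminal methylene.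

Now the right-hand side. C8 is bonded to C1 and C4 is bonded to C6, so two bonds form. C1-C6 drops to a single bond, and so does N2-C8. The product holds a five-membered ring with one nitrogen in it. The acetyl group stays on C8, the acetoxy group stays on C6, and the methyl group stays on N2. C6 and C8 are stereocentres in the product as drawn. C3-O10 is drawn double on both sides, while C8-C3 and C4-N2 are drawn single on both sides, so the drawing gives these three no change. The transition state on this path is exo, with acetoxy as the reference group, and s-cis at the carbonyl group on C8.

For energies and bond orders, the drawing needs help from the calculation. What follows is electronic energy at B3LYP-D3(BJ)/def2-SVP in the gas phase, with each barrier counted from the complex of the two partners, wherever nothing else is named. Charges are IAO charges and bond orders are Wiberg bond orders in the IAO basis.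

Two gaps deserve watching, C8-C1 and C4-C6. 2% of the way along the stretch of the path in which the bonds change, the electronic energy at B3LYP-D3(BJ)/def2-SVP in the gas phase lies 6.5 kcal/mol above the complex of the two partners; C8-C1 measures 2.86 Å (bond order 0.05), C4-C6 measures 2.78 Å (0.06).

Where does the transition state lie? The transition state comes at 44% of the stretch of the path in which the bonds change.

How high is it? The calculation gives a barrier that comes to 13.0 kcal/mol in electronic energy above the complex of the two partners at B3LYP-D3(BJ)/def2-SVP in the gas phase. Beside it stands a barrier that comes to 13.9 kcal/mol in electronic energy above the complex of the two partners at ωB97M-V/def2-TZVP//B3LYP-D3(BJ)/def2-SVP in the gas phase.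

How much of the bond making is done at the transition state? The two forming bonds have made 32% of their change in bond order at the transition state, on average: by that measure (under 40% early, over 60% late) it is early; where it lies on the way, in per cent of the stretch, is another measure. The path runs in one stage.

Now look at the same two gaps, C8-C1 and C4-C6, on the product side of the transition state. 51% of the way along the stretch of the path in which the bonds change, the electronic energy at B3LYP-D3(BJ)/def2-SVP in the gas phase lies 12.3 kcal/mol above the complex of the two partners; C8-C1 measures 2.35 Å (bond order 0.36), C4-C6 measures 2.12 Å (0.48). At 51% of that stretch the path is not yet at its end: the energy there lies 47.6 kcal/mol above the minimum at the product end of the path. The calculation finds a reaction energy of -35.3 kcal/mol in electronic energy between the minima at the two ends of the path at B3LYP-D3(BJ)/def2-SVP in the gas phase. For steps of this kind the more reliable ωB97M-V/def2-TZVP puts the reaction energy about 9 kcal/mol lower than B3LYP-D3(BJ)/def2-SVP does, which would make it about -44 kcal/mol for this step.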